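Two bonds have to change in `CC[C:2](=[O:5])/[CH:6]=[C:9](/C)[O:4][C:3](=O)N(C)C>>CC/[C:2]([O:5][C:3](=O)N(C)C)=[CH:6]/[C:9](C)=[O:4]`: O5-C3 has to be made and O4-C3 has to be broken. The step drawn here, read from left to right, is a 1,5-shift of an acyl group between the two oxygens of an enol ester of a 1,3-dicarbonyl compound.

The reactant, `CC[C:2](=[O:5])/[CH:6]=[C:9](/C)[O:4][C:3](=O)N(C)C`, is an open chain with no ring. At one end, C2 is a ketone carbon: it bears an ethyl group and has O5 doubly bonded to it. C2 is joined to C6, a carbon that carries one hydrogen and stands in a double bond to C9. C9 bears a methyl group and O4. O4 is the enol oxygen, and it holds the acyl group through the O4-C3 bond. C3, the acyl carbon, carries a doubly bonded oxygen of its own and the nitrogen of a dimethylamino group. As drawn, C2 and O4 lie on the same side of the C6-C9 double bond.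

Besides the bond made and the bond broken, four bonds change their order. C2-C6 rises to a double bond, and C9-O4 rises to a double bond. O5-C2 drops to a single bond, and C6-C9 drops to a single bond.

What is new in the product, `CC/[C:2](=[CH:6]/[C:9](C)=[O:4])[O:5][C:3](=O)N(C)C`, is the O5-C3 bond: the acyl group now stands on O5, and C9 is now the ketone carbon, bearing the methyl group and O4. As drawn, O5 and C9 lie on the same side of the C2-C6 double bond. The two ends of the chain differ, with ethyl at C2 and methyl at C9, and the product is an isomer of the reactant, a different compound.

Barriers from the reactant at its lowest located minimum, in electronic energy, in the gas phase, on geometries optimised at B3LYP-D3(BJ)/def2-SVP. The barrier of this step: 21.2 kcal/mol at B3LYP-D3(BJ)/def2-SVP; 20.9 kcal/mol at B3LYP-D3(BJ)/def2-TZVP; the move, -0.3 kcal/mol. Among the 160 steps of its class computed alike the median move is -0.1 kcal/mol; between -0.5 kcal/mol and +0.7 kcal/mol lie eight of ten: this step lies inside that span. The class's median move, -0.1 kcal/mol, is small: what counts on a next step of this class computed alike is the allowance: the barrier at B3LYP-D3(BJ)/def2-SVP with the median added came within 0.8 kcal/mol of the barrier at B3LYP-D3(BJ)/def2-TZVP in eight of ten or more of these steps. Tried on this step: 21.1 kcal/mol expected, 20.9 kcal/mol found at B3LYP-D3(BJ)/def2-TZVP: off by 0.2 kcal/mol, inside the allowance.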